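`C/[CH:2]=[CH:6]/[CH2:3][SiH2:1]c1ccc(F)cc1`

Start with what hangs on the atoms that react. Si1 carries two hydrogens and a para-fluorophenyl ring. Its fourth bond goes to C3, a methylene carbon whose other neighbour in the chain is C6. C6 has one hydrogen and is double-bonded to C2. C2 has one hydrogen and a methyl group, and that methyl group is the only carbon substituent on the chain. The double bond is drawn trans: the methyl group on C2 and the C3 methylene on C6 stand on opposite sides of it. The fluorine is on the aromatic ring, opposite the ring carbon attached to silicon.

Written out with its labels, the starting material is `C/[CH:2]=[CH:6]/[CH2:3][SiH2:1]c1ccc(F)cc1`. It is a single molecule, and the drawing shows one molecule going to one molecule, with no partner and no reagent.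

What happens is a move of silicon along the three-carbon chain, from one end to the other. Si1-C2 forms at the carbon that bears the methyl group, and Si1-C3 breaks at the methylene end. The carbon chain stays intact, but its double bond changes place: C3-C6 rises to a double bond, and C6-C2 drops to a single bond.

The product is `C[C@@H:2]([CH:6]=[CH2:3])[SiH2:1]c1ccc(F)cc1`. Silicon keeps its two hydrogens and its para-fluorophenyl ring, and it is now attached to C2. The methyl group stays on C2, which also keeps its one hydrogen and its link to C6. That makes four different groups on C2, so this carbon is a stereocentre in the product. C6 keeps its one hydrogen, and C3 is now a bare methylene end, so the chain finishes as a vinyl group on C2.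

This reaction's class has a card, which rests on 33 reactions of our own computing; each is, as drawn, a 1,3-silyl shift of an allylsilane, and has a path that joins its two ends; all of them start from an (E)- or (Z)-3-substituted allylsilane with three hydrogens on silicon, an (E)-3-substituted allyldimethylsilane, or an (E)-crotylsilane with two hydrogens and an aryl or tert-butyl group on silicon; the same holds of this reaction, which is not one of them. At ωB97M-V/def2-TZVP//B3LYP-D3(BJ)/def2-SVP in the gas phase, all energies are electronic; a barrier counts from the minimum at the reactant end of the path. The card's barriers have a median of 47.1 kcal/mol, which is the card's estimate for this reaction; eight of ten lie between 45.4 kcal/mol and 49.9 kcal/mol. How far such an estimate carries, the members show: left out in turn and given the median of the others, they are missed by 1.8 kcal/mol on the mean; for 76% of them the estimate lies within two kcal/mol. Computed for this reaction itself, the barrier is 45.5 kcal/mol. Against the card's middle eight tenths this barrier lies at the span's lower edge. At 1.6 kcal/mol too high, the estimate's miss is about as large as the card's mean error of 1.8 kcal/mol. At the saddle point, Si1-C2: between 2.29 Å and 2.40 Å in eight of ten of the card's reactions, 2.36 Å in their median, which is the estimate, 2.30 Å in the calculation, 0.06 Å apart; Si1-C3: between 2.33 Å and 2.49 Å in eight of ten of the card's reactions, 2.37 Å in their median, which is the estimate, 2.34 Å in the calculation, 0.03 Å apart. Judged by how far the bond changes have come, the transition state is central.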